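On one side of `C/[N:2]=[CH:9]/C.N=[C:4]=[O:8]>>[H]/N=[C:4]1\[O:8][CH:9](C)[N:2]1C`, an imine carries a methyl group on N2 and, on C9, a methyl group and one hydrogen; beside it, in isocyanic acid, C4 lies between O8 and a nitrogen that bears one hydrogen. A carbon-nitrogen bond forms, a carbon-oxygen bond forms, a carbon-nitrogen double bond becomes a single bond and a carbon-oxygen double bond becomes a single bond: this step and the other members of its class, steps that start from two molecules, taken from a public data set and computed anew, share this pattern of bonds. Membership goes by the changing bonds and by which of them share an atom, not by what else the molecules bear; the largest member has 9 non-hydrogen atoms. The imine has its double bond between N2 and C9. Isocyanic acid has two double bonds meeting at C4, one to O8 and one to the nitrogen with the hydrogen. The imine nitrogen N2 and the central carbon C4 are joined as N2-C4 forms, and the imine carbon C9 and the oxygen O8 are joined as C9-O8 forms. In the same step, C4-O8 drops to a single bond and C9-N2 drops to a single bond. The reacting atoms form a ring of four atoms at the saddle point. The product is a four-membered ring of two carbons, one nitrogen and one oxygen. In it, C4 bears N2 and O8 by single bonds and, outside the ring, the double-bonded nitrogen with its hydrogen; C9 bears O8 and N2 beside its methyl group and hydrogen; N2 bears C4, C9 and its methyl group. Geometries from B3LYP-D3(BJ)/def2-SVP; on them electronic energies in the gas phase, barriers from the separated molecules. The barrier of this step: 39.0 kcal/mol at B3LYP/def2-SVP; 34.3 kcal/mol at B3LYP-D3(BJ)/def2-SVP; the move, -4.7 kcal/mol. Eight of ten of the 88 steps of its class computed alike show a move between -5.9 kcal/mol and -3.9 kcal/mol, with a median of -4.7 kcal/mol: this step lies inside that span. What carries over to a next step computed alike is the barrier at B3LYP/def2-SVP plus the class's median, with an allowance of 1.2 kcal/mol, as an estimate of the barrier at B3LYP-D3(BJ)/def2-SVP: eight of ten or more of the counted steps lay inside. Left as it stands, this step's 39.0 kcal/mol at B3LYP/def2-SVP lies 4.7 kcal/mol from its barrier at B3LYP-D3(BJ)/def2-SVP; once the median is added the distance is 0.0 kcal/mol (the sum: 34.3 kcal/mol): within the allowance. This step is one of the 88 steps counted.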